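Question: in the step `C=[N:5][N@H+:9]([O-:7])[C:6](N)=O>>C=[N:5][NH:9][O:7][C:6](N)=O`, how high is the barrier, how long are the two changing bonds at the saddle point, and where on the path does that saddle point lie?

The forecaster could see the two drawn structures, the bonds that change and the method to be used; it could see no energy, no distance and no bond order. The drawings show this much. In `C=[N:5][N@H+:9]([O-:7])[C:6](N)=O` the nitrogen N9 carries a formal positive charge and a hydrogen, and it is bonded to the nitrogen N5, to the oxide oxygen O7 with its formal negative charge, and to the carbonyl carbon C6, which also bears an amino group. In `C=[N:5][NH:9][O:7][C:6](N)=O` both formal charges are gone and C6 is attached to O7. So C6-O7 forms and N9-C6 breaks, and the reacting atoms N9, O7 and C6 make a ring of three atoms at the transition state.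

The forecaster reasoned that the negative oxygen would attack the carbonyl carbon while the cationic nitrogen would simply become neutral as it lets the carbon go. It thought that the amino group would make the carbon a weaker target, and that the neighbouring nitrogen would pull away some electron density. The forecaster judged the tight three-atom arrangement to be the main cost, and from that it guessed its barrier. The product was expected to lie below the charge-separated reactant, so the transition state should come early. The breaking bond should then be stretched only somewhat beyond its usual length, and the forming bond should still be long. The forecaster assumed an ordinary nitrogen-oxygen distance as the third side of the triangle, and it guessed the two lengths so that the triangle would close.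

Now the calculation, beginning with the geometry. The optimised saddle point has a C6-O7 distance of 1.75 Å at the transition state. The forecast of 1.90 Å for C6-O7 came out 0.15 Å too long, which counts as a hit. The other changing bond starts with an N9-C6 distance of 1.54 Å at the reactant end of the path and reaches an N9-C6 distance of 1.58 Å at the transition state. For this bond, the forecast of 1.62 Å for N9-C6 came out 0.04 Å too long, which counts as a hit.

The next thing to ask is how far the bonding has changed; here charges are IAO charges and bond orders are Wiberg bond orders in the IAO basis, at B3LYP-D3(BJ)/def2-SVP. In these terms C6-O7 has covered 38% of the way to its product bond order at the transition state, and N9-C6 has covered 21% of the way to its product bond order. Over both bonds, the two forming and breaking bonds have made 30% of their change in bond order on average. On the place of the saddle point: the blind forecast that the transition state would be early holds: the saddle point is early.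

The energy remains, and its convention comes with it: barriers are counted from the minimum at the reactant end of the path; unless something else is named they are given in electronic energy, in the gas phase, at M06-2X/def2-TZVP//B3LYP-D3(BJ)/def2-SVP. The climb to the three-atom ring comes out as a barrier of 27.4 kcal/mol in electronic energy above the minimum at the reactant end of the path at M06-2X/def2-TZVP//B3LYP-D3(BJ)/def2-SVP in the gas phase. As to its height, the blind forecast of 22.0 kcal/mol for the barrier in electronic energy above the minimum at the reactant end of the path at M06-2X/def2-TZVP//B3LYP-D3(BJ)/def2-SVP in the gas phase came out 5.4 kcal/mol too low.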